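Start with the partners as drawn. In `O=C1CC[N+:2](=[CH2:1])[N-:5]1` the methylene carbon C1 is double-bonded to the ring nitrogen N2, which carries the positive formal charge. Next to N2 in the ring stands N5, with the negative formal charge and a carbonyl carbon as its neighbour. In `CS[C:4]#[CH:8]` the reacting atoms are the two alkyne carbons: C4 bears the methylthio group and C8 bears a hydrogen.

Which alkyne carbon goes to which end of the ring molecule? Two pairings exist. One is `O=C1CC[N+:2](=[CH2:1])[N-:5]1.CS[C:4]#[CH:8]>>CS[C:4]1=[CH:8][CH2:1][N:2]2CCC(=O)[N:5]21`: C1-C8 forms, N5-C4 forms, and this is the path named substituted carbon at nitrogen. The other is `O=C1CC[N+:2](=[CH2:1])[N-:5]1.CS[C:4]#[CH:8]>>CS[C:4]1=[CH:8][N:5]2C(=O)CC[N:2]2[CH2:1]1`: C1-C4 forms, N5-C8 forms, and this is the path named substituted carbon at carbon. On either path C1-N2 drops to a single bond, and the triple bond between C4 and C8 ends up double.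

Which pairing should be preferred? The forecaster reasoned that C1 would be the electrophilic end of the dipole and N5 its nucleophilic end. The forecaster reasoned that the methylthio group would push electron density onto C8 and leave C4 electron-poor. The pairing of N5 with C4 and of C8 with C1 should match these ends, while the rival pairing should be mismatched and should raise the barrier. The forecaster expected that the substituted carbon at nitrogen path would have the lower barrier.

Unless something else is named, barriers are counted from the separated molecules and given in electronic energy, in the gas phase, at ωB97M-V/def2-TZVP//B3LYP-D3(BJ)/def2-SVP. The blind forecast that the substituted carbon at nitrogen path would have the lower barrier does not hold: the barrier in electronic energy above the separated molecules at ωB97M-V/def2-TZVP//B3LYP-D3(BJ)/def2-SVP in the gas phase on the substituted carbon at carbon path, 6.9 kcal/mol, and that on the substituted carbon at nitrogen path, 7.2 kcal/mol, are about the same.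

Put as a gap, the barrier in electronic energy above the separated molecules at ωB97M-V/def2-TZVP//B3LYP-D3(BJ)/def2-SVP in the gas phase of the substituted carbon at nitrogen path and that of the substituted carbon at carbon path lie 0.3 kcal/mol apart, which counts as about the same. On the choice between the two, the substituted carbon at carbon path and the substituted carbon at nitrogen path lie too close to name a winner.

What do the two saddle points look like? Bond orders are Wiberg bond orders in the IAO basis and charges are IAO charges, at B3LYP-D3(BJ)/def2-SVP. The transition state is early in both paths. On the path that joins C4 to N5, the saddle point shows 2.11 Å for C1-C8 and 2.62 Å for N5-C4 at the transition state of the substituted carbon at nitrogen path. At the transition state of the substituted carbon at nitrogen path, N5-C4 is less advanced than C1-C8. The path that joins C4 to C1 shows 2.28 Å for C1-C4 and 2.18 Å for N5-C8 at the transition state of the substituted carbon at carbon path. C1-C4 and N5-C8 are about equally far along at the transition state of the substituted carbon at carbon path.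

How is charge spread over the reacting atoms? C1 and N5 play the same part on both paths and can be compared directly. At N5, the charge on N5 at the transition state of the substituted carbon at carbon path, -0.28 e, is more positive than that at the transition state of the substituted carbon at nitrogen path, -0.34 e. At the methylene end, the charge on C1 at the transition state of the substituted carbon at carbon path, -0.17 e, and that at the transition state of the substituted carbon at nitrogen path, -0.15 e, are about the same. The alkyne carbons swap partners between the paths, so each path is read on its own. The path that joins C4 to N5 carries a charge of -0.26 e on C8 at the transition state of the substituted carbon at nitrogen path and a charge of -0.18 e on C4. The path that joins C4 to C1 carries a charge of -0.26 e on C4 at the transition state of the substituted carbon at carbon path and a charge of -0.20 e on C8.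

What of the two products? Here, the reaction energy in electronic energy between the separate, relaxed molecules of the two sides at ωB97M-V/def2-TZVP//B3LYP-D3(BJ)/def2-SVP in the gas phase on the substituted carbon at carbon path, -59.5 kcal/mol, and that on the substituted carbon at nitrogen path, -58.8 kcal/mol, are about the same.

A second pair of barriers completes the comparison: the barrier in electronic energy above the separated molecules at B3LYP-D3(BJ)/def2-SVP in the gas phase on the substituted carbon at carbon path, 3.0 kcal/mol, is higher than that on the substituted carbon at nitrogen path, 0.4 kcal/mol.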